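The first partner, `CC[CH:2]=[N+:7]=[N-:5]`, is a chain of three reacting atoms. C2 carries one hydrogen and an ethyl group and is drawn with a double bond to N7, which bears the formal positive charge. N7 is in turn doubly bonded to the terminal N5, which bears the formal negative charge. The second partner, `C/[CH:1]=[CH:4]/C=O`, is an alkene with its two substituents on opposite sides. C1 carries a methyl group, and C4 carries the aldehyde group.

The product `CC[C@@H:2]1[N:7]=[N:5][C@@H:1](C)[C@@H:4]1C=O` shows what has to happen. C2 is joined to C4, and N5 is joined to C1, so a ring closes. In the drawn structures C2-C4 forms and N5-C1 forms, C2-N7 drops to a single bond and C4-C1 drops to a single bond. The ethyl group, the aldehyde group and the methyl group end up on three neighbouring ring carbons. At the transition state the reacting atoms form a ring of five atoms, and the aldehyde's carbonyl group is s-trans to the reacting C4-C1 double bond.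

Several things are open. How many stages does the path have? Where on it does the transition state lie? How far have the two new bonds come there? How high is the barrier?

Two conventions are needed on the way. For the energies, unless something else is named, an energy here is an electronic energy at B3LYP-D3(BJ)/def2-SVP in the gas phase, and a barrier is counted from the complex of the two partners. For the bonds, by bond order is meant the Wiberg bond order in the IAO basis.

On the number of stages, the path has a single stage.

Now the path itself, from the reactant end. The things to look at in the molecule are the two gaps, from the ethyl-bearing carbon to the aldehyde-bearing carbon and from the terminal nitrogen to the methyl-bearing carbon. The computed path shows that at 4% of the stretch of the path in which the bonds change the electronic energy at B3LYP-D3(BJ)/def2-SVP in the gas phase is 5.6 kcal/mol above the complex of the two partners, with C2-C4 at 2.72 Å (bond order 0.05), N5-C1 at 2.57 Å (0.08).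

Where is the top of the climb? In the calculation, the transition state lies at 45% of the stretch of the path in which the bonds change. As for its character, judged by how far the bond changes have come, the transition state is early.

The next thing to look at is the same pair of gaps close to that place, along with the energy there. Further along, at 49% of the stretch of the path in which the bonds change the electronic energy at B3LYP-D3(BJ)/def2-SVP in the gas phase is 14.3 kcal/mol above the complex of the two partners, with C2-C4 at 2.25 Å (bond order 0.36), N5-C1 at 2.09 Å (0.42).

Has one of the two new bonds come further than the other at the saddle point? By the computed bond orders, at the transition state, N5-C1 and C2-C4 are about equally far along.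

Where does each new bond pass the middle of its own change? For the carbon-carbon contact, C2-C4 reaches half of its change at 57% of the stretch of the path in which the bonds change. For the nitrogen-carbon contact, N5-C1 reaches half of its change at 54% of that stretch.

What remains is the height of the climb. The optimised saddle point stands for a barrier of 14.4 kcal/mol in electronic energy above the complex of the two partners at B3LYP-D3(BJ)/def2-SVP in the gas phase. On the same geometries, the second level gives a barrier of 16.1 kcal/mol in electronic energy above the complex of the two partners at ωB97M-V/def2-TZVP//B3LYP-D3(BJ)/def2-SVP in the gas phase.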